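Start with the groups at the reacting atoms, and read them off this reaction as drawn: `O=C(c1ccc([C:7]#[N+:9][S-:8])cc1)C(F)(F)F.C[CH:6]=[CH2:2]>>C[C@@H:6]1[S:8][N:9]=[C:7](c2ccc(C(=O)C(F)(F)F)cc2)[CH2:2]1`. As drawn, from left to right, this step is a 1,3-dipolar cycloaddition of a nitrile sulfide to an alkene.

What does the left-hand molecule carry? Its chain of three atoms runs from C7 through N9 to S8, with a triple bond C7-N9. N9 bears a formal plus charge and S8 a formal minus charge. S8 has no bonding partner other than N9, so you are looking at a terminal atom of the chain. At the other end, C7 carries a benzene ring, and at the para position of that ring stands a trifluoroacetyl group: a carbonyl carbon bonded to a trifluoromethyl group. The carbonyl group and the trifluoromethyl group are drawn unchanged on both sides of the arrow.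

And the right-hand molecule? It is propene, with its double bond between C2 and C6. C2 is the methylene end, with two hydrogens and no other substituent. C6 carries one hydrogen and the methyl group.

Which atom meets which? The labels tell you. Two bonds form: C7-C2 and S8-C6. The carbon bearing the aryl group is joined to the methylene end of propene, and the sulfur is joined to the carbon bearing the methyl group. C2-C6 drops to a single bond. C7-N9, drawn triple on the left, is drawn double on the right.

What is new in the product? A five-membered ring of S8, N9, C7, C2 and C6, with one sulfur, one nitrogen and three carbons. C7 now bears the aryl group and a double bond to N9, C2 is a ring methylene, and C6 bears the methyl group, one hydrogen and S8.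

B3LYP-D3(BJ)/def2-SVP, gas phase, for energies, geometries and harmonic frequencies alike; in this class two molecules meet at the saddle point, and both barriers count from the separated molecules. Vibrations keep half a quantum each even at absolute zero: the zero-point energy; its change on the way to the saddle point goes into the barrier. A correction of +1.1 kcal/mol leads from 4.2 kcal/mol in electronic energy to 5.3 kcal/mol with zero-point energy. Over 491 counted reactions of the class: a median of +1.0 kcal/mol, +0.7 kcal/mol to +1.3 kcal/mol for four in five. Adding 1.0 kcal/mol to the electronic barrier of each of these reactions gave the one with zero-point energy to within 0.3 kcal/mol in at least four cases in five: the margin to keep. 4.2 kcal/mol plus 1.0 kcal/mol makes 5.2 kcal/mol; computed: 5.3 kcal/mol; the gap, 0.1 kcal/mol, lies inside the margin.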